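Bonds to make and break, read off `CCC[C:6]1=[C:7](C(=O)OC)[C:10](=[O:2])[C:9](=[O:5])[N:3]1C>>CCC/[C:6]([C:7](C(=O)OC)=[C:10]=[O:2])=[N:3]\C.[C-:9]#[O+:5]`, by label: N3-C9 and C9-C10 break. The step drawn here, read from left to right, is a loss of carbon monoxide from a pyrrole-2,3-dione to an imidoylketene.

Nothing new joins two atoms that were apart in the drawing, and every other change is a change of order along a bond already there. The reactant is a five-membered ring of N3, C6, C7, C10 and C9. N3 carries a methyl group and is bonded to C6 and C9 in the ring. C6 carries the propyl chain. C7 carries the methyl ester group, and C7-C6 is the ring's one carbon-carbon double bond. C10 is a ketone carbon bearing O2, and C9 is an amide carbonyl carbon bearing O5, so the two carbonyl groups are adjacent, joined by C9-C10. C9 is held in the ring by N3-C9 and C9-C10 alone.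

Cutting those two bonds opens the ring and takes C9 and O5 out as one unit. That unit is carbon monoxide: C9-O5 is drawn as a double bond on the left and a triple bond on the right, with a formal negative charge on C9 and a formal positive charge on O5. The open chain runs N3, C6, C7, C10, O2. In it N3-C6 rises to a double bond, giving an imine carbon at C6 that still bears the propyl chain. C7-C6 drops to a single bond. C10-C7 rises to a double bond, giving the ketene unit, with C7 still bearing the ester group and C10 now bonded to C7 and O2 alone.

On geometries from B3LYP-D3(BJ)/def2-SVP throughout: electronic energies in the gas phase, with barriers from the reactant at its lowest located minimum. The barrier of this step: 48.0 kcal/mol at B3LYP/def2-SVP; 48.4 kcal/mol at B3LYP-D3(BJ)/def2-SVP; the move, +0.4 kcal/mol. Among the 125 steps of its class computed alike the median move is -0.6 kcal/mol; between -1.1 kcal/mol and -0.2 kcal/mol lie eight of ten: this step lies over the upper end of that span. In eight of ten or more of these steps the class's median, added to the barrier at B3LYP/def2-SVP, gave the barrier at B3LYP-D3(BJ)/def2-SVP to within 0.5 kcal/mol: on a next step of the class computed alike allow for that much. This step's own sum, 47.4 kcal/mol, misses its barrier at B3LYP-D3(BJ)/def2-SVP by 1.0 kcal/mol: more than the allowance; taken as it is, the barrier at B3LYP/def2-SVP misses that at B3LYP-D3(BJ)/def2-SVP by 0.4 kcal/mol; this step is one of the 125 steps counted.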